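`CS(=O)(=O)[N:2]=[N+:9]=[N-:7].c1cc([C:5]#[CH:1])co1`

Two molecules meet in this case, and the drawing alone places the groups around the reacting atoms. On one side, N2 carries the methanesulfonyl group through its sulfur and is joined to N9, the central nitrogen of a chain of three, which is joined in turn to the terminal N7. As drawn, N9 bears a formal positive charge and N7 a formal negative charge. On the other side, C1 and C5 are the two carbons of a triple bond: C1 carries a hydrogen, and C5 carries a furan ring, attached at a ring carbon that stands one atom removed from the ring oxygen.

The reaction as drawn is `CS(=O)(=O)[N:2]=[N+:9]=[N-:7].c1cc([C:5]#[CH:1])co1>>CS(=O)(=O)[n:2]1[n:9][n:7][c:5](-c2ccoc2)[cH:1]1`. As drawn, from left to right, this step is a 1,3-dipolar cycloaddition of an azide to an alkyne.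

The labels on the two sides pair N2 with C1 and N7 with C5: N2-C1 forms and N7-C5 forms. The methanesulfonyl group therefore stands, in the drawn product, on the nitrogen bonded to the hydrogen-bearing carbon, and the furan ring stands on the carbon bonded to N7. The product as drawn holds a new five-membered ring of three nitrogens and two carbons. How high the path climbs and how the two new bonds share out their change remain open, and for these the calculation is the source.

In what follows, energies are given in electronic energy at B3LYP-D3(BJ)/def2-SVP in the gas phase and a barrier is counted from the complex of the two partners, unless something else is named, and the charges are IAO charges and the bond orders are of Wiberg's kind, in the IAO basis.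

The atoms to watch are N2 with C1 and N7 with C5: at 1% of the stretch of the path in which the bonds change, the electronic energy at B3LYP-D3(BJ)/def2-SVP in the gas phase is 14.8 kcal/mol above the complex of the two partners, with N2-C1 at 2.44 Å (bond order 0.07), N7-C5 at 2.55 Å (0.06).

Where does the transition state lie? The transition state comes at 29% of the stretch of the path in which the bonds change.

How far have the forming bonds come at that point? The two forming bonds have made 23% of their change in bond order at the transition state, on average: by that measure (under 40% early, over 60% late) it is early; where it lies on the way, in per cent of the stretch, is another measure.

Which of the two has come further there? N2-C1 and N7-C5 are about equally far along at the transition state.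

How high does the transition state stand? The calculation finds a 21.2 kcal/mol barrier in electronic energy above the complex of the two partners at B3LYP-D3(BJ)/def2-SVP in the gas phase. Beside it stands a 24.1 kcal/mol barrier in electronic energy above the complex of the two partners at ωB97M-V/def2-TZVP//B3LYP-D3(BJ)/def2-SVP in the gas phase.

The path has a single stage.

Do N2-C1 and N7-C5 change together along the path, or one after the other? Along the path N2-C1 and N7-C5 change together.

At which point of the stretch is each new bond half changed? N2-C1 is half changed at 52% of the stretch of the path in which the bonds change, and N7-C5 is half changed at 53% of that stretch.

The same four atoms, N2, C1, N7 and C5, are the ones to read again: at 96% of the stretch of the path in which the bonds change, the electronic energy at B3LYP-D3(BJ)/def2-SVP in the gas phase is 42.2 kcal/mol below the complex of the two partners, with N2-C1 at 1.44 Å (bond order 1.15), N7-C5 at 1.43 Å (1.19). At 96% of that stretch the path is not yet at its end: the energy there lies 18.3 kcal/mol above the minimum at the product end of the path. The calculation gives a reaction energy that comes to -60.5 kcal/mol in electronic energy between the minima at the two ends of the path at B3LYP-D3(BJ)/def2-SVP in the gas phase.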